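`C[C:5](C)(C)[O:1][C@H:6](C)[NH:8]N`

This case concerns a small open-chain molecule, and a good deal can be read from the drawing alone. The oxygen O1 links two carbons. C5 carries three methyl groups besides O1, which makes it a tertiary carbon. C6 carries one methyl group, one hydrogen and the nitrogen N8, so two heteroatoms sit on the same carbon, and C6 is drawn as a stereocentre. N8 bears one hydrogen and a second nitrogen, which closes the chain as an amino group. The step under discussion is `C[C:5](C)(C)[O:1][C@H:6](C)[NH:8]N>>C[C:5](C)(C)[NH:8]N.C[CH:6]=[O:1]`.

Reading across the arrow, C5-N8 is a new bond, C5-O1 and C6-N8 are lost, and C6-O1 rises to a double bond. The tertiary carbon thus moves from O1 to N8, while C6 and O1 leave as the carbonyl fragment, in which C6 is no longer a stereocentre. No bond to hydrogen is on the list of changes, and the nitrogen-nitrogen bond stays intact. At the transition state the reacting atoms form a ring of four atoms.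

The forecaster reasoned that a synchronous four-centre shift would be an unfavourable route, because a tertiary carbon could not bond well to both O1 and N8 at once in a small ring. Three methyl groups on C5 should let that carbon carry positive charge well. O1 should be a good leaving partner, pushed out as C6 develops carbonyl character. The forecaster expected C5-O1 to lengthen first, with C5 turning cation-like while O1 began to double-bond to C6. N8 was expected to reach toward C5 only once that stretching had gone some way. The forecaster judged that the transition state would sit centrally on the path. The remaining changes were expected to complete in a distinct later phase of the same descent, which would give one transition state but two stages. The forecaster argued that a charge-separated tertiary carbon would be costly with no solvent around it, and that the nitrogen would stabilise it only weakly. The barrier was expected to reflect that cost.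

The path itself can now be followed. Energies are given in electronic energy at B3LYP-D3(BJ)/def2-SVP in the gas phase, unless something else is named, and a barrier is counted from the minimum at the reactant end of the path, and charges are IAO charges and bond orders are Wiberg bond orders in the IAO basis.

Where on the path does the saddle point lie? The transition state comes at 31% of the stretch of the path in which the bonds change. Attention there belongs on the three bonds around C5 and N8. 31% into the stretch of the path in which the bonds change, the electronic energy at B3LYP-D3(BJ)/def2-SVP in the gas phase stands at 63.0 kcal/mol above the minimum at the reactant end of the path; C5-N8 is 2.34 Å long (bond order 0.29), C5-O1 is 2.35 Å long (0.30), C6-N8 is 1.49 Å long (0.88). For the height of this climb the calculation gives a barrier in electronic energy above the minimum at the reactant end of the path at B3LYP-D3(BJ)/def2-SVP in the gas phase that comes to 63.0 kcal/mol. Beside it stands a barrier in electronic energy above the minimum at the reactant end of the path at ωB97M-V/def2-TZVP//B3LYP-D3(BJ)/def2-SVP in the gas phase that comes to 69.6 kcal/mol. On the height: the blind forecast of 47.0 kcal/mol for the barrier in electronic energy above the minimum at the reactant end of the path at B3LYP-D3(BJ)/def2-SVP in the gas phase lies 16.0 kcal/mol under the calculated value.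

How do the bonds stand relative to one another at the saddle point? At the transition state, C5-N8 is less advanced than C5-O1, and at the transition state, C5-O1 is further along than C6-N8. As to where the saddle lies, the blind forecast that the transition state would be central does not hold: judged by how far the bond changes have come, the transition state is early.

The next thing to look at is the timing of the bonds over the whole stretch. C5-O1 reaches half of its change at 21% of the stretch of the path in which the bonds change, and C5-N8 reaches half of its change at 42% of that stretch. C6-N8 reaches half of its change at 74% of that stretch. For the sequence on C5, the blind forecast that C5-O1 would change before C5-N8 along the path holds: along the path C5-N8 lags behind C5-O1. Across the remaining pairs, along the path C6-N8 lags behind C5-N8, and along the path C6-N8 lags behind C5-O1. The blind forecast that the path would run in two stages does not hold: the path has a single stage.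

Past the saddle, the atom to watch is N8, which is shared by the bond that forms and by one of the bonds that break. 50% into the stretch of the path in which the bonds change, the electronic energy at B3LYP-D3(BJ)/def2-SVP in the gas phase stands at 52.7 kcal/mol above the minimum at the reactant end of the path; C5-N8 is 2.01 Å long (bond order 0.61), C5-O1 is 2.57 Å long (0.06), C6-N8 is 1.56 Å long (0.77). The final point to look at lies near the close of the stretch. What remains between C6 and N8 is the question there. 99% into that stretch the energy stands at 10.7 kcal/mol; C5-N8 is 1.49 Å long (bond order 0.95), C5-O1 is 3.20 Å long (0.00), C6-N8 is 2.26 Å long (0.19). At 99% of that stretch the path is not yet at its end: the energy there lies 7.1 kcal/mol above the minimum at the product end of the path. The step as a whole has a 3.6 kcal/mol reaction energy in electronic energy between the minima at the two ends of the path at B3LYP-D3(BJ)/def2-SVP in the gas phase.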